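Study notes on one step, written for later me: `N#CC[C:7](CC#N)=[S+:6][O-:2].FC(F)(F)[C:4]#[CH:9]>>N#CC[C:7]1(CC#N)[S:6][O:2][C:4](C(F)(F)F)=[CH:9]1`.

The forecaster thought straight away of the left-hand molecule as a dipole, with C7 and O2 as its two ends and the sulfur between them. It pictured the alkyne as the dipolarophile. The step drawn here, read from left to right, is a 1,3-dipolar cycloaddition of a sulfine (a thiocarbonyl oxide) to an alkyne. Partner A is `N#CC[C:7](CC#N)=[S+:6][O-:2]`, which bears O2, S6 and C7, and partner B is `[CH:9]#[C:4]C(F)(F)F`, which bears C4 and C9.

Reading the drawing: C7 carries two cyanomethyl groups and a double bond to S6, and S6 carries O2. C4 carries the trifluoromethyl group, and C9 is the terminal carbon of the alkyne. In the product a ring of five atoms closes through C7, S6, O2, C4 and C9. C7-C9 and O2-C4 are the new bonds, C7-S6 drops to a single bond and C9-C4 drops to a double bond.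

What should the barrier look like? The forecaster reasoned that the cyano groups on the two arms at C7 would pull electron density away from the dipole and lessen its donor ability. It expected the trifluoromethyl group to make the alkyne electron-poor as well. The forecaster concluded that neither partner would be a good donor, so orbital stabilization at the transition state would be modest. It also expected C9 to have trouble reaching C7, which would become a quaternary center flanked by two cyanomethyl arms. Bringing two molecules together should add a further cost in free energy. The forecaster judged that all of this would push the free-energy barrier up.

Which new bond should be the shorter one at the transition state? The forecaster reasoned that C7 would be the more nucleophilic end of the dipole, probably mistakenly, since in a sulfine that end is usually the oxygen. It argued that C9 would accept electron density most willingly, being remote from the trifluoromethyl group. The forecaster concluded that C7-C9 would be the shorter contact and that O2-C4 would be the longer one. It expected a reaction exergonic but not overwhelmingly so, and it expected both bonds to be still clearly long at the saddle point. The forecaster concluded that the transition state would be central.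

Now the optimised structure. The saddle point has a single imaginary frequency of 423i cm-1, and the path has a single stage. Start with the new carbon-carbon bond. The calculation has a C7-C9 distance of 2.25 Å at the transition state. The forecast of 2.15 Å for C7-C9 is 0.10 Å shorter than the calculated value and counts as a hit. The new carbon-oxygen bond comes in with an O2-C4 distance of 2.13 Å; the forecast of 2.35 Å for O2-C4 is 0.22 Å longer than the calculated value. The forecast that C7-C9 would be the shorter contact does not hold: O2-C4 is the shorter one. For comparison, the closed ring has a C7-C9 distance of 1.51 Å at the product end of the path and an O2-C4 distance of 1.35 Å.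

The bond orders are of Wiberg's kind, in the IAO basis and the charges are IAO charges, at B3LYP-D3(BJ)/def2-SVP. On the forming bonds the saddle point carries a C7-C9 bond order of 0.33 at the transition state and an O2-C4 bond order of 0.29. The remaining ring bonds carry a C7-S6 bond order of 1.32, a C9-C4 bond order of 2.49 and an S6-O2 bond order of 1.18. How far have the forming bonds come? C7-C9 stands at 33% of its change in bond order, and O2-C4 stands at 26% of its change in bond order. The two forming bonds have made 30% of their change in bond order on average. The blind forecast that the transition state would be central does not hold: the transition state is early.

Next, the frontier orbitals of the separate molecules. Partner A has the HOMO of partner A at -7.8 eV at B3LYP-D3(BJ)/def2-SVP and the LUMO of partner A at -3.1 eV at B3LYP-D3(BJ)/def2-SVP. Partner B has the HOMO of partner B at -8.9 eV at B3LYP-D3(BJ)/def2-SVP and the LUMO of partner B at -0.3 eV at B3LYP-D3(BJ)/def2-SVP. The gap from the HOMO of partner B to the LUMO of partner A at B3LYP-D3(BJ)/def2-SVP, 5.8 eV, is smaller than the gap from the HOMO of partner A to the LUMO of partner B at B3LYP-D3(BJ)/def2-SVP, 7.5 eV.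

Then the cost of getting to the saddle point. Barriers are counted from the separated molecules; unless something else is named they are given in free energy (harmonic, 1 atm), in the gas phase, at ωB97M-V/def2-TZVP//B3LYP-D3(BJ)/def2-SVP. The electronic picture comes with a barrier in electronic energy above the separated molecules at B3LYP-D3(BJ)/def2-SVP in the gas phase that comes to 10.7 kcal/mol. The 15.1 kcal/mol of electronic energy to distort partner A, the 9.4 kcal/mol of electronic energy to distort partner B and the electronic interaction energy of -13.8 kcal/mol between them add up to the barrier of 10.7 kcal/mol in electronic energy above the separated molecules at B3LYP-D3(BJ)/def2-SVP in the gas phase. The electronic distortion energy of partner B at B3LYP-D3(BJ)/def2-SVP in the gas phase, 9.4 kcal/mol, is smaller than that of partner A, 15.1 kcal/mol. Across the whole step the calculation has a reaction energy of -40.1 kcal/mol in free energy (harmonic, 1 atm) between the separate, relaxed molecules of the two sides at ωB97M-V/def2-TZVP//B3LYP-D3(BJ)/def2-SVP in the gas phase. The step itself carries a barrier in free energy (harmonic, 1 atm) above the separated molecules at ωB97M-V/def2-TZVP//B3LYP-D3(BJ)/def2-SVP in the gas phase that comes to 33.9 kcal/mol. The blind forecast of 30.0 kcal/mol for the barrier in free energy (harmonic, 1 atm) above the separated molecules at ωB97M-V/def2-TZVP//B3LYP-D3(BJ)/def2-SVP in the gas phase lies 3.9 kcal/mol under the calculated value.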